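How high is the barrier of this step, and how far does the number differ from one level of theory to the next?

Take the structures as drawn: `O=[C:1]=[C:3](Cl)Cl.CC[C:7]#[C:4]OC(=O)OC>>CC[C:7]1=[C:4](OC(=O)OC)[C:1](=O)[C:3]1(Cl)Cl`. In the ketene, C1 carries the oxygen and is bonded to C3, which bears two chlorines. In the alkyne, C7 bears an ethyl group and C4 bears the oxygen of a carbonate group, whose far end is a methoxy group. Two bonds form: C3-C7 and C1-C4. C3-C1 drops to a single bond, and the triple bond C4-C7 is drawn as a double bond in the product. The product is drawn with a four-membered ring. The step drawn here, read from left to right, is a [2+2] cycloaddition of a ketene with an alkyne to a cyclobutenone.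

The saddle point and the minima on both sides were optimised at B3LYP-D3(BJ)/def2-SVP, and every other level here is a single point on those structures. So there are three things to ask. How high is the barrier at the level of the geometry? What is the reaction energy there? How far do both numbers differ at the other levels?

What follows is electronic energy at B3LYP-D3(BJ)/def2-SVP in the gas phase, with each barrier counted from the separated molecules, wherever nothing else is named. The calculation gives a barrier that comes to 6.6 kcal/mol in electronic energy above the separated molecules at B3LYP-D3(BJ)/def2-SVP in the gas phase. The step carries a -71.6 kcal/mol reaction energy in electronic energy between the separate, relaxed molecules of the two sides at B3LYP-D3(BJ)/def2-SVP in the gas phase.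

What becomes of these numbers when the functional stays and the basis set changes? Now the step has a barrier that comes to 8.6 kcal/mol in electronic energy above the separated molecules at B3LYP-D3(BJ)/def2-TZVP//B3LYP-D3(BJ)/def2-SVP in the gas phase. Alongside it stands a -63.9 kcal/mol reaction energy in electronic energy between the separate, relaxed molecules of the two sides at B3LYP-D3(BJ)/def2-TZVP//B3LYP-D3(BJ)/def2-SVP in the gas phase. Going from B3LYP-D3(BJ)/def2-SVP to B3LYP-D3(BJ)/def2-TZVP//B3LYP-D3(BJ)/def2-SVP, in electronic energy in the gas phase, raises the barrier, counted from the separated molecules, by 2.0 kcal/mol.

And when that basis set stays and the functional changes? Take the next level by name. Here the computed step has a barrier that comes to 6.7 kcal/mol in electronic energy above the separated molecules at PBE0-D3(BJ)/def2-TZVP//B3LYP-D3(BJ)/def2-SVP in the gas phase. With it comes a -73.1 kcal/mol reaction energy in electronic energy between the separate, relaxed molecules of the two sides at PBE0-D3(BJ)/def2-TZVP//B3LYP-D3(BJ)/def2-SVP in the gas phase. Going from B3LYP-D3(BJ)/def2-SVP to PBE0-D3(BJ)/def2-TZVP//B3LYP-D3(BJ)/def2-SVP, in electronic energy in the gas phase, moves the barrier, counted from the separated molecules, by 0.1 kcal/mol: the two values count as about the same.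

One more functional goes with that basis set. Its numbers are part of the same comparison. For the step we now have a barrier that comes to 11.4 kcal/mol in electronic energy above the separated molecules at ωB97M-V/def2-TZVP//B3LYP-D3(BJ)/def2-SVP in the gas phase. Beside that stands a -69.0 kcal/mol reaction energy in electronic energy between the separate, relaxed molecules of the two sides at ωB97M-V/def2-TZVP//B3LYP-D3(BJ)/def2-SVP in the gas phase. Going from B3LYP-D3(BJ)/def2-SVP to ωB97M-V/def2-TZVP//B3LYP-D3(BJ)/def2-SVP, in electronic energy in the gas phase, raises the barrier, counted from the separated molecules, by 4.8 kcal/mol.

The remaining level has another functional and another basis set. There the step shows a barrier that comes to 9.8 kcal/mol in electronic energy above the separated molecules at M06-2X/6-31G(d)//B3LYP-D3(BJ)/def2-SVP in the gas phase. Its two sides are separated by a -71.8 kcal/mol reaction energy in electronic energy between the separate, relaxed molecules of the two sides at M06-2X/6-31G(d)//B3LYP-D3(BJ)/def2-SVP in the gas phase. Going from B3LYP-D3(BJ)/def2-SVP to M06-2X/6-31G(d)//B3LYP-D3(BJ)/def2-SVP, in electronic energy in the gas phase, raises the barrier, counted from the separated molecules, by 3.2 kcal/mol.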